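`O=C1CC/[N+:1](=[CH:2]\c2ccc(F)cc2)[N-:7]1.C[CH:4]=[O:3]`

Two bonds have to be made in this step, C2-C4 and N7-O3. No bond comes apart in the drawing; C2-N1 drops to a single bond, and C4-O3 drops to a single bond. The step as drawn is `O=C1CC/[N+:1](=[CH:2]\c2ccc(F)cc2)[N-:7]1.C[CH:4]=[O:3]>>C[C@H:4]1[C@H:2](c2ccc(F)cc2)[N:1]2CCC(=O)[N:7]2[O:3]1`. The path followed here runs through the exo transition state. The step drawn here, read from left to right, is a 1,3-dipolar cycloaddition of an azomethine imine to a carbonyl group. This way round is one of two ways in which these two partners could add; calculation alone does not settle which way such partners take in an experiment.

The dipole's ring is five-membered, with a carbonyl group and two methylene groups beside its two nitrogens. C2 carries the fluorophenyl group and is double-bonded to N1, which bears the formal positive charge. N7, the ring neighbour of N1, bears the formal negative charge and is bonded to the ring's carbonyl carbon. In the partner, C4 carries a methyl group and a hydrogen and is double-bonded to O3. The product has C2 joined to C4 and N7 joined to O3, so a new ring closes through C2, C4, O3, N7 and N1. It shares N1 and N7 with the old ring, and C2 and C4 are now stereocentres. The drawing leaves open how far each new bond has come at any moment and how high the way over lies.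

Throughout, the level is B3LYP-D3(BJ)/def2-SVP in the gas phase, the energies are given in electronic energy and a barrier is counted from the complex of the two partners, unless something else is named. Throughout, the bond orders are of Wiberg's kind, in the IAO basis. The atoms to look at are C2 with C4, and N7 with O3. 25% of the way along the stretch of the path in which the bonds change, the electronic energy at B3LYP-D3(BJ)/def2-SVP in the gas phase lies 19.0 kcal/mol above the complex of the two partners; C2-C4 measures 2.31 Å (bond order 0.15), N7-O3 measures 2.39 Å (0.07).

Where does the transition state lie? The transition state comes at 64% of the stretch of the path in which the bonds change. At that saddle point the calculation has a 31.2 kcal/mol barrier at B3LYP-D3(BJ)/def2-SVP in the gas phase, in electronic energy, above the complex of the two partners. Beside it stands a 29.6 kcal/mol barrier at ωB97M-V/def2-TZVP//B3LYP-D3(BJ)/def2-SVP in the gas phase, in electronic energy, above the complex of the two partners. Which of the two new bonds has come further there? At the transition state, C2-C4 is further along than N7-O3. And how far have the bond changes come on average? Judged by how far the bond changes have come at the transition state, 59% on average (under 40% early, over 60% late), the transition state is central; the per cent of the stretch says where it lies on the way, which is another measure.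

Do C2-C4 and N7-O3 change together, or one after the other? Along the path C2-C4 changes before N7-O3. Along the path the bonds change in one stage. C2-C4 has made half of its change by 50% of the stretch of the path in which the bonds change, and N7-O3 has made half of its change by 70% of that stretch.

C2-C4 and N7-O3 remain the bonds to read. 76% of the way along the stretch of the path in which the bonds change, the electronic energy at B3LYP-D3(BJ)/def2-SVP in the gas phase lies 30.9 kcal/mol above the complex of the two partners; C2-C4 measures 1.65 Å (bond order 0.81), N7-O3 measures 1.94 Å (0.47). From the point at 76% of that stretch the energy has 3.6 kcal/mol yet to fall to the minimum at the product end of the path. The step as a whole carries a reaction energy of 27.3 kcal/mol at B3LYP-D3(BJ)/def2-SVP in the gas phase, in electronic energy, between the minima at the two ends of the path. With the geometries unchanged, a better level, ωB97M-V/def2-TZVP, gives this step a reaction energy of +17.5 kcal/mol.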